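In `C(/C1CC[C@@H](C)N2C(=O)C(=CNC2=1)[C:4](=O)[O-:8])=N\c1ccc(Br)cc1.C[CH2:6][Br:9]>>[C@@H]1(N2C(=O)C([C:4]([O:8][CH2:6]C)=O)=CNC2=C(/C=N/c2ccc(Br)cc2)CC1)C.[Br-:9]`, O8 is the negatively charged oxygen of the carboxylate group; its carbon, C4, also bears a doubly bonded oxygen and is attached to a ring carbon of the substrate. C6 is the methylene carbon of the bromoethane, and it carries a methyl group and Br9. The drawing shows a displacement of halide from an alkyl halide by a carboxylate. Between the two sides of the reaction, the O8-C6 bond forms and the C6-Br9 bond breaks, which leaves an ester group in the organic product and bromide as the other product. How high does the saddle point stand, and what does the word barrier mean for this one structure when several correct numbers can be quoted for it? Here counting starts at the separated molecules, with gas-phase electronic energy, except where stated. The source of both energies and geometries is a neural network potential, OrbMol v2. The step has a 2.9 kcal/mol barrier in electronic energy above the separated molecules. What becomes of this number in free energy with low modes treated after Grimme? That treatment places each vibration between an oscillator and a free rotor, and the softer the vibration, the closer it stands to the rotor. Free energy (Grimme's treatment of low modes, 1 atm and 298 K) in place of electronic energy raises the barrier counted from the separated molecules by 12.8 kcal/mol. The step then has a 15.7 kcal/mol barrier in free energy above the isolated molecules. From where is the barrier counted? Two partners offer two zeros for the count. From the complex of the two partners the electronic barrier is 12.5 kcal/mol higher than from the separated molecules. The same saddle point also carries a 15.4 kcal/mol barrier in electronic energy above the complex of the two partners. It carries, too, a 16.0 kcal/mol barrier in free energy above the two partners' complex. The path began from a single starting conformer. The potential mimics ωB97M-V/def2-TZVPD.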